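Exam question: how does the step `C1CCC(C[C:6][F:4])C1.CC[SiH3:5]>>CC[SiH2:5][C@H:6](CC1CCCC1)[F:4]` run, bond by bond, and how high is its barrier?

As drawn, C6 carries F4 and a methylene group that leads on to a cyclopentyl ring, and nothing else. Si5 carries an ethyl group and three hydrogens, among them H5. The step drawn here, read from left to right, is an insertion of a singlet carbene into the Si-H bond of a hydrosilane. Partner A is `[F:4][C:6]CC1CCCC1`, which bears F4 and C6, and partner B is `CC[SiH3:5]`, which bears H5 and Si5.

From the drawing, C6-Si5 forms, C6-H5 forms and Si5-H5 breaks: H5 passes from Si5 to C6, and Si5 ends up bonded to C6. The product carbon thus bears F4, H5, the silyl group and the methylene group. Three questions are open. How long are the three bonds at the saddle point? How far has each come? Which partner gives electrons, and what does bending each partner into shape cost?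

The optimised saddle point has lengths of 2.48 Å for C6-Si5 and 2.03 Å for C6-H5 and 1.52 Å for Si5-H5 at the transition state. For comparison, the ends of the path have Si5-H5 at 1.49 Å at the reactant end of the path, and C6-Si5 at 1.91 Å at the product end of the path with C6-H5 at 1.10 Å.

On the second question, by bond order is meant the Wiberg bond order in the IAO basis, by charge the IAO charge, at B3LYP-D3(BJ)/def2-SVP. Here C6-Si5 has made 26% of its change in bond order at the transition state, and C6-H5 has made 15% of its change in bond order. For the bond that breaks, Si5-H5 has made 17% of its change in bond order. Comparing the two bonds to H5, at the transition state, Si5-H5 and C6-H5 are about equally far along. On average the three forming and breaking bonds stand at 19% of their change in bond order at the transition state, and this is an early transition state. The drawing shows the carbon-fluorine bond as single on both sides. At the saddle point the calculation has F4-C6 with a bond order of 1.11 at the transition state.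

Electron flow comes next: the saddle point has a net charge of -0.02 e on partner A at the transition state and a net charge of 0.02 e on partner B at the transition state. On Si5 the calculation has a charge of 0.62 e on Si5 at the reactant end of the path and a charge of 0.67 e on Si5 at the transition state. On H5, the same two points have a charge of -0.14 e on H5 at the reactant end of the path and a charge of -0.12 e on H5 at the transition state.

Energies come next: energies are given in electronic energy at M06-2X/def2-TZVP//B3LYP-D3(BJ)/def2-SVP in the gas phase and a barrier is counted from the complex of the two partners, unless something else is named. On bending the partners, the electronic distortion energy of partner A at B3LYP-D3(BJ)/def2-SVP in the gas phase, 1.3 kcal/mol, is smaller than that of partner B, 3.2 kcal/mol. Next comes an electronic interaction energy of -7.2 kcal/mol between the two distorted partners at the transition state at B3LYP-D3(BJ)/def2-SVP in the gas phase.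

How high is the barrier itself? The calculation gives a barrier of 1.9 kcal/mol at M06-2X/def2-TZVP//B3LYP-D3(BJ)/def2-SVP in the gas phase, in electronic energy, above the complex of the two partners. And where does the step end? It closes with a -79.1 kcal/mol reaction energy at M06-2X/def2-TZVP//B3LYP-D3(BJ)/def2-SVP in the gas phase, in electronic energy, between the minima at the two ends of the path.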